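`C[Si](C)(C)O[C:4](=[CH2:2])[CH2:9][S@@:3](C)=[O:6]`

The bonds to track: C2-O6 forms and C9-S3 breaks, in the step `C[Si](C)(C)O[C:4](=[CH2:2])[CH2:9][S@@:3](C)=[O:6]>>C[Si](C)(C)O[C:4]([CH2:2][O:6][S:3]C)=[CH2:9]`. Read the left side atom by atom. C4 carries the trimethylsilyloxy group, is doubly bonded to C2 and singly bonded to C9. C9 is joined to S3, and S3 holds a methyl group and the oxygen O6. On the right, O6 is bonded to C2 and to S3, S3 keeps its methyl group, and C9 is doubly bonded to C4. So C2-C4 and S3-O6 each drop to a single bond and C4-C9 rises to a double bond. Trace the chain C2, C4, C9, S3, O6: five atoms in a row, and the new bond joins its two ends, while C9-S3 lies inside the chain. C2 and C9 each carry two hydrogens on both sides. The silyl group stays on its oxygen. S3 is drawn with a defined configuration on the left, and the right side shows none.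

The step drawn here, read from left to right, is a [2,3]-sigmatropic rearrangement of an allylic sulfoxide or selenoxide (the Mislow-Evans type).

Two things stay open: where the transition state lies on the way from one side to the other, and how the two bonds share out the change.

For these notes, energies are given in electronic energy at B3LYP-D3(BJ)/def2-SVP in the gas phase, unless something else is named, and a barrier is counted from the minimum at the reactant end of the path. Also, by bond order is meant the Wiberg bond order in the IAO basis, by charge the IAO charge.

Now to the path itself. Look at C2-O6 and C9-S3: 1% into the stretch of the path in which the bonds change, the electronic energy at B3LYP-D3(BJ)/def2-SVP in the gas phase stands at 4.5 kcal/mol above the minimum at the reactant end of the path; C2-O6 is 2.90 Å long (bond order 0.02), C9-S3 is 1.94 Å long (0.76).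

The atoms to follow at the saddle point are C2, O6, C9 and S3. Where on the path does the transition state lie? The transition state lies at 61% of the stretch of the path in which the bonds change. How high does it stand? The calculation gives a barrier of 16.7 kcal/mol in electronic energy above the minimum at the reactant end of the path at B3LYP-D3(BJ)/def2-SVP in the gas phase. Beside that figure stands a barrier of 31.0 kcal/mol in electronic energy above the minimum at the reactant end of the path at ωB97M-V/def2-TZVP//B3LYP-D3(BJ)/def2-SVP in the gas phase. Is it an early or a late transition state? Judged by how far the bond changes have come at the transition state, 49% on average (under 40% early, over 60% late), the transition state is central; the per cent of the stretch says where it lies on the way, which is another measure. Which of the two bonds has come further there? C9-S3 is further along than C2-O6 at the transition state.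

Then the order of events for the two bonds. Do C2-O6 and C9-S3 change together or one after the other? Along the path C9-S3 changes before C2-O6. In the calculation, C9-S3 is half changed at 50% of the stretch of the path in which the bonds change, and C2-O6 is half changed at 71% of that stretch. As for the shape, the path runs in one stage.

Now look again at C2-O6 and C9-S3: 76% into the stretch of the path in which the bonds change, the electronic energy at B3LYP-D3(BJ)/def2-SVP in the gas phase stands at 14.6 kcal/mol above the minimum at the reactant end of the path; C2-O6 is 1.88 Å long (bond order 0.55), C9-S3 is 2.68 Å long (0.17).

The point at 76% of that stretch is not the path's end: its energy stands 23.4 kcal/mol above the minimum at the product end of the path. The step has a reaction energy of -8.8 kcal/mol in electronic energy between the minima at the two ends of the path at B3LYP-D3(BJ)/def2-SVP in the gas phase. Oxidised sulfur needs a larger basis than def2-SVP. B3LYP-D3(BJ)/def2-SVP puts this step's reaction energy too low: on the same geometries ωB97M-V/def2-TZVP gives +2.1 kcal/mol. In electronic energy the step is therefore uphill, not downhill. In solution an allylic sulfoxide is as a rule more stable than its sulfenate, so that rearrangement usually runs slightly uphill.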